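`C[CH:6]=[N+:8]=[N-:5].CC(C)(C)[C:4]#[C:1]C`

Take the ring of reacting atoms at the saddle point, five in all, C6, N8, N5, C1 and C4, in the reaction `C[CH:6]=[N+:8]=[N-:5].CC(C)(C)[C:4]#[C:1]C>>CC(C)(C)[C:4]1=[C:1](C)[N:5]=[N:8][C@H:6]1C`. As drawn, from left to right, this step is a 1,3-dipolar cycloaddition of a diazo compound to an alkyne.

On the left, C6 carries a methyl group and a hydrogen and is joined to N8, which is joined to the end nitrogen N5. N8 bears a plus charge and N5 a minus charge. In the alkyne, C4 carries the tert-butyl group and C1 a methyl group. Two bonds form, C6-C4 and N5-C1. C6-N8 drops to a single bond. C4-C1, drawn triple on the left, is drawn double on the right, and the formal charges are gone.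

The calculation optimised the saddle point and the minima on both sides at B3LYP-D3(BJ)/def2-SVP, and every other level is a single point on those structures. For anyone planning this step, the plain questions are these: how high is the barrier, and how far does that number differ from level to level?

To keep the figures straight, the level is B3LYP-D3(BJ)/def2-SVP in the gas phase, the energies are given in electronic energy and a barrier is counted from the complex of the two partners, unless something else is named. The starting figure for this step is a barrier of 21.3 kcal/mol at B3LYP-D3(BJ)/def2-SVP in the gas phase, in electronic energy, above the complex of the two partners. On the same structures, the next single point gives a barrier of 22.7 kcal/mol at M06-2X/6-31G(d)//B3LYP-D3(BJ)/def2-SVP in the gas phase, in electronic energy, above the complex of the two partners. The one after it brings a barrier of 24.4 kcal/mol at M06-2X/def2-TZVP//B3LYP-D3(BJ)/def2-SVP in the gas phase, in electronic energy, above the complex of the two partners. A third single point yields a barrier of 21.3 kcal/mol at PBE0-D3(BJ)/def2-TZVP//B3LYP-D3(BJ)/def2-SVP in the gas phase, in electronic energy, above the complex of the two partners. The fourth gives a barrier of 25.0 kcal/mol at ωB97X-D/def2-TZVP//B3LYP-D3(BJ)/def2-SVP in the gas phase, in electronic energy, above the complex of the two partners.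

Now the product end of the path, where the ring is closed. Here the calculation finds a -46.2 kcal/mol reaction energy at B3LYP-D3(BJ)/def2-SVP in the gas phase, in electronic energy, between the minima at the two ends of the path. The single points, in the same order, start with a -52.4 kcal/mol reaction energy at M06-2X/6-31G(d)//B3LYP-D3(BJ)/def2-SVP in the gas phase, in electronic energy, between the minima at the two ends of the path. Next stands a -46.2 kcal/mol reaction energy at M06-2X/def2-TZVP//B3LYP-D3(BJ)/def2-SVP in the gas phase, in electronic energy, between the minima at the two ends of the path. The third brings a -52.5 kcal/mol reaction energy at PBE0-D3(BJ)/def2-TZVP//B3LYP-D3(BJ)/def2-SVP in the gas phase, in electronic energy, between the minima at the two ends of the path. The fourth gives a -49.7 kcal/mol reaction energy at ωB97X-D/def2-TZVP//B3LYP-D3(BJ)/def2-SVP in the gas phase, in electronic energy, between the minima at the two ends of the path.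

Now the gaps against the geometry's own level, in the same order of levels. Starting with the first single point, in electronic energy in the gas phase, the change from B3LYP-D3(BJ)/def2-SVP to M06-2X/6-31G(d)//B3LYP-D3(BJ)/def2-SVP raises the barrier, counted from the complex of the two partners, by 1.4 kcal/mol. On the second, in electronic energy in the gas phase, the change from B3LYP-D3(BJ)/def2-SVP to M06-2X/def2-TZVP//B3LYP-D3(BJ)/def2-SVP raises the barrier, counted from the complex of the two partners, by 3.1 kcal/mol. For the third, in electronic energy in the gas phase, the change from B3LYP-D3(BJ)/def2-SVP to PBE0-D3(BJ)/def2-TZVP//B3LYP-D3(BJ)/def2-SVP moves the barrier, counted from the complex of the two partners, by 0.0 kcal/mol: the two values count as about the same. And on the fourth, in electronic energy in the gas phase, the change from B3LYP-D3(BJ)/def2-SVP to ωB97X-D/def2-TZVP//B3LYP-D3(BJ)/def2-SVP raises the barrier, counted from the complex of the two partners, by 3.7 kcal/mol.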